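Put this step on the board and read it with me: `C[Si:9](C)(C)[CH2:5][C:2](c1ccccc1F)=[O:4]>>C[Si:9](C)(C)[O:4][C:2](c1ccccc1F)=[CH2:5]`.

On seeing these structures the forecaster thought that the two reacting atoms would lie only one carbon apart. The step drawn here, read from left to right, is a 1,3-shift of a silyl group from carbon to oxygen.

Now read the drawing yourself. On the left, Si9 carries three methyl groups and is bonded to C5. C5 is joined to C2, the carbonyl carbon, and C2 also bears a benzene ring with a fluorine on the ring carbon next to the point of attachment. On the right, the Si9-C5 bond is lost and Si9-O4 forms. C5-C2 rises to a double bond, and C2-O4 drops to a single bond.

What kind of path would that leave? The forecaster concluded that the step should pass through a ring of Si9, C5, C2 and O4. It pictured a five-coordinate silicon bonded partly to C5 and partly to O4. The forecaster argued that this arrangement would be a comfortable one for silicon.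

How high should the barrier be? The forecaster expected the ring with its fluorine to polarize the carbonyl and to lower the barrier a little. The forecaster judged that a transition state of this kind should stay costly all the same.

And the geometry? The forecaster expected Si9-C5 to be stretched past its normal length and still unbroken. It expected Si9-O4 to be substantially formed and still long. The forecaster concluded that both bonds would be roughly midway, and that the transition state should sit centrally between reactant and product.

Now let us turn to the calculation, and take each item in turn. A word on the energies: barriers are counted from the minimum at the reactant end of the path; unless something else is named they are given in electronic energy, in the gas phase, at ωB97M-V/def2-TZVP//B3LYP-D3(BJ)/def2-SVP.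

How high is the climb? The calculation gives a barrier of 30.6 kcal/mol in electronic energy above the minimum at the reactant end of the path at ωB97M-V/def2-TZVP//B3LYP-D3(BJ)/def2-SVP in the gas phase. The blind forecast of 27.0 kcal/mol for the barrier in electronic energy above the minimum at the reactant end of the path at ωB97M-V/def2-TZVP//B3LYP-D3(BJ)/def2-SVP in the gas phase was 3.6 kcal/mol too low.

What about the two ends of the path? For the step as a whole you get a reaction energy of -8.8 kcal/mol in electronic energy between the minima at the two ends of the path at ωB97M-V/def2-TZVP//B3LYP-D3(BJ)/def2-SVP in the gas phase.

Next, look at the saddle point itself. It is a true saddle, with a single imaginary frequency of 418i cm-1. Of the stretching of the two forming and breaking bonds in the imaginary mode, Si9-C5 makes up 70%.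

Take the bond that breaks. The computed path has an Si9-C5 distance of 1.92 Å at the reactant end of the path and an Si9-C5 distance of 2.29 Å at the transition state. The forecast of 2.25 Å for Si9-C5 was 0.04 Å too short, which counts as a hit.

Now take the bond that forms. The optimised structures have an Si9-O4 distance of 1.70 Å at the product end of the path and an Si9-O4 distance of 1.98 Å at the transition state. The forecast of 2.05 Å for Si9-O4 was 0.07 Å too long, which counts as a hit.

Lengths are one measure, and you have two others to look at. By bond order is meant the Wiberg bond order in the IAO basis, by charge the IAO charge, at B3LYP-D3(BJ)/def2-SVP.

What happens to the charges on the reacting atoms? You start from Si9 with a charge of 1.12 e at the reactant end of the path and come to Si9 with a charge of 1.20 e at the transition state. The oxygen end has O4 with a charge of -0.44 e at the reactant end of the path and O4 with a charge of -0.53 e at the transition state. At the carbon end stand C5 with a charge of -0.57 e at the reactant end of the path and C5 with a charge of -0.52 e at the transition state.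

Turn now to the bond orders. The saddle point carries an Si9-O4 bond order of 0.40 and an Si9-C5 bond order of 0.36. Alongside them stand a C5-C2 bond order of 1.38 and a C2-O4 bond order of 1.32.

How far have the two bonds come? Si9-O4 has covered 53% of the way to its product bond order, and Si9-C5 has covered 55% of the way to its product bond order. At the transition state, Si9-C5 and Si9-O4 are about equally far along. The two forming and breaking bonds have made 54% of their change in bond order on average at the transition state.

And how does the path run as a whole? Along the path the bonds change in one stage.

Where, then, does the saddle point sit on the way from reactant to product? The blind forecast that the transition state would be central holds: the saddle point is central.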